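What happens to the bonds of this ring with its fluorine and its methyl group, atom by atom?

Read the groups off the drawing: `C[C:3]1=[C:1](F)[CH2:7][S:5](=O)(=O)[CH2:8]1>>C[C:3]([C:1](F)=[CH2:7])=[CH2:8].O=[S:5]=O`.

The step drawn here, read from left to right, is a cheletropic loss of sulfur dioxide from a 3-sulfolene to a diene.

The reactant `C[C:3]1=[C:1](F)[CH2:7][S:5](=O)(=O)[CH2:8]1` is a five-membered ring of four carbons and one sulfur. A fluorine sits on C1 and a methyl group on C3, and these two carbons share the ring's double bond. C1 is bonded to the methylene carbon C7, C3 is bonded to the methylene carbon C8, and both methylene carbons are bonded to S5, which carries two doubly bonded oxygens. On the product side stand two separate molecules: the open-chain diene `[CH2:8]=[C:3](C)[C:1](=[CH2:7])F` and sulfur dioxide `O=[S:5]=O`, which is S5 with its two oxygens. C7-S5 breaks, and C8-S5 breaks in the same step. C7-C1 rises to a double bond, and C3-C8 rises to a double bond. C1-C3 drops to a single bond.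

Everything here is at B3LYP-D3(BJ)/def2-SVP in the gas phase, the geometries and harmonic frequencies too; throughout this class one molecule becomes two; each reaction energy is the difference between the separate, relaxed molecules of the two sides: what the product side has, less what the reactant side has.

This step's reaction energy: 5.1 kcal/mol in electronic energy, 1.7 kcal/mol with zero-point energy; the correction is -3.4 kcal/mol.

The correction is a change in zero-point energy, the energy that every vibration keeps even at absolute zero: where one molecule splits, some of its vibrations turn into translation and rotation of the two parts, which takes from the product side's zero-point energy.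

Class aside, over 8,144 computed steps in which one molecule becomes two, none larger than 24 non-hydrogen atoms, the correction has a median of -3.8 kcal/mol, and four in five lie between -5.0 kcal/mol and -2.4 kcal/mol; without a class to go by, the estimate is the electronic reaction energy less 3.8 kcal/mol, give or take 1.4 kcal/mol.

The 493 steps counted for this class have their median correction at -3.5 kcal/mol, and four in five of the corrections lie between -3.8 kcal/mol and -3.2 kcal/mol; the step told here stands inside that range.

The reaction energy with zero-point energy of a further step of this class is estimated by its electronic reaction energy less 3.5 kcal/mol, the margin being 0.3 kcal/mol (how far that range reaches from its median); neither margin says how accurate a reaction energy is at this level: each measures the spread of the correction.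

Here the rule by the count of molecules yields 1.3 kcal/mol and the calculation 1.7 kcal/mol: a gap of 0.4 kcal/mol, inside that rule's margin of 1.4 kcal/mol.

By the class's rule the estimate is 5.1 kcal/mol less 3.5 kcal/mol, or 1.6 kcal/mol: a gap of 0.1 kcal/mol to the computed 1.7 kcal/mol, inside that rule's margin of 0.3 kcal/mol; of the two the class's rule lands nearer. On the same geometries the more reliable ωB97M-V/def2-TZVP gives this step an electronic reaction energy of +15.1 kcal/mol.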